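`CO[C:5]([O:8][CH2:6][C:3](Oc1ccccc1)=[CH2:7])=[S:2]>>CO[C:5](=[O:8])[S:2][CH2:7][C:3](Oc1ccccc1)=[CH2:6]`

`CO[C:5]([O:8][CH2:6][C:3](c1ccccc1)=[CH2:7])=[S:2]>>CO[C:5](=[O:8])[S:2][CH2:7][C:3](c1ccccc1)=[CH2:6]`

The pair shown is made of two reactions of a single class: each time, from left to right as drawn, a [3,3] rearrangement of an O-allylic thiono compound to the S-allylic thiolo compound, drawn as one step.

The phenoxy member and the phenyl member share one reacting framework: the atoms S2, C5, O8, C6, C3 and C7 bear the same labels in both, and a methoxy group stands on C5 throughout. On each left-hand side stands the O-allylic thiono compound, in which O8 links the thiocarbonyl carbon C5 to the methylene carbon C6 of an allyl unit, and C7 is the terminal methylene carbon of that unit, double-bonded to C3. On each right-hand side stands the S-allylic thiolo compound, in which S2 links the carbonyl carbon C5 to the methylene carbon C7, and C6 is now the terminal methylene carbon, double-bonded to C3. The right-hand side has S2-C7 as a new bond, and O8-C6 is lost. C5-O8 rises to a double bond and S2-C5 drops to a single bond, while C6-C3 rises to a double bond and C3-C7 drops to a single bond. The one group that is changed stands on C3: a phenoxy group, joined through its oxygen atom, in the phenoxy member, and a phenyl group, joined through a ring carbon, in the phenyl member. On both sides of each reaction this group sits directly on C3, an atom whose bonds to C6 and C7 change.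

The four reaction energies are electronic energies, computed for the gas phase; structures are not part of the comparison: reactants and products are those optimised at B3LYP-D3(BJ)/def2-SVP for both levels; which member has the lower, that is the more negative, reaction energy is said only for differences above 1.0 kcal/mol; one definition serves both members: right-hand side less left-hand side, taken between the reactant and the product, each at its lowest located minimum. At B3LYP/def2-SVP the phenoxy member shows a reaction energy of -18.7 kcal/mol, the phenyl member one of -14.5 kcal/mol; the difference comes to 4.2 kcal/mol, and the lower value belongs to the phenoxy member. The reaction energies at B3LYP-D3(BJ)/def2-SVP are -15.0 kcal/mol (the phenoxy member) and -15.0 kcal/mol (the phenyl member); the two are the same to the tenth: too close to call. Run the phenyl member's reaction forwards and the phenoxy member's backwards, on paper: the energy of that exchange is the phenyl member's reaction energy less the phenoxy member's. Putting B3LYP-D3(BJ)/def2-SVP in place of B3LYP/def2-SVP shifts the phenoxy member's reaction energy by +3.7 kcal/mol and the phenyl member's by -0.5 kcal/mol; with its sign, the difference is +4.2 kcal/mol before and 0.0 kcal/mol after the change, 4.2 kcal/mol apart. From 135 reactions of this class 155 pairs were formed and counted: by size, reaction energies shift by 1.0 kcal/mol in the median and differences change by 1.2 kcal/mol; eight in ten differences change by no more than 1.9 kcal/mol; a lower member can be named at B3LYP/def2-SVP in 84 pairs: at B3LYP-D3(BJ)/def2-SVP the same member is lower in 48, the other in 3, and the call is too close in 33; the pairs counted for the class include this pair. For one more pair from the class, no correction is applied: the difference at B3LYP/def2-SVP is taken over at B3LYP-D3(BJ)/def2-SVP, and eight times out of ten that misses by 1.9 kcal/mol or less; the ranking is kept in 48 of 84 ranked pairs; in this class one reaction energy alone shifts no more than a difference changes: 1.0 kcal/mol against 1.2 kcal/mol in the median; whether either level is right in itself, these counts do not say. Held against that rule, this pair's difference changes by 4.2 kcal/mol, outside the rule's 1.9 kcal/mol; and a ranking is possible at B3LYP/def2-SVP (the phenoxy member lower) but not at B3LYP-D3(BJ)/def2-SVP.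

How often such an estimate holds was counted on some computed cases of the class; for further cases it may hold less often.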